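Student: Which bonds have to change in `C[S@+:1]([CH2-:9])[C:5](C)(C)[CH3:7]>>C[S:1][CH3:9].C[C:5](C)=[CH2:7]`, and what margin do I keep on a further step of this kind?

Tutor: H7-C9 has to form, and both H7-C7 and C5-S1 have to break. As drawn, from left to right, this step is an alpha',beta elimination of a free sulfonium ylide over five centres, the ylide carbon taking the beta hydrogen, giving an alkene and a sulfide. Start with the one reactant, `[CH2-:9][S@@+:1](C)[C:5](C)(C)[CH3:7]`. Its sulfur, S1, carries a formal positive charge and three carbon groups: a methyl group, the methylene C9 with a formal negative charge, and a tert-butyl group bound through C5. S1 is a stereocentre as drawn. C5 carries two other methyl groups and the methyl carbon C7, and H7 is one of the hydrogens on C7. In the products, C9 bears the former H7 and is now a methyl group, and S1 is a neutral sulfur with two methyl groups in dimethyl sulfide, `CSC`. C7-C5 rises to a double bond in isobutene, `C=C(C)C`.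

The two barriers told here count from the reactant at its lowest located minimum; in this class one molecule passes through the saddle point; all at B3LYP-D3(BJ)/def2-SVP, geometries and harmonic frequencies too, as an ideal gas at 298.15 K and 1 atm. A Gibbs free energy of activation adds to the electronic barrier the changes in zero-point energy, thermal enthalpy and, times minus the temperature, entropy. -2.0 kcal/mol: that is the correction of this step, whose barrier is 10.5 kcal/mol in electronic energy and 8.5 kcal/mol in free energy. 62 steps counted for the class: a median correction of -1.9 kcal/mol, four in five between -2.4 kcal/mol and -1.3 kcal/mol; this step's correction lies inside that range. An estimate for a further step of the class: its electronic barrier with 1.9 kcal/mol taken off, give or take 0.6 kcal/mol; at least four counted steps in five bear that out. Checked on this step itself: 8.6 kcal/mol from the rule, 8.5 kcal/mol from the calculation, a distance of 0.1 kcal/mol, inside the margin. This step's electronic barrier is better taken from ωB97M-V/def2-TZVP, which on the same geometries gives 20.1 kcal/mol.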